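`[O:6]=[CH2:4].C=[C:1]=[N:2][CH3:7]`

Let me start with the ring. Six atoms carry every change: C1, N2, C7, H7, O6, C4. I trace them on `[O:6]=[CH2:4].C=[C:1]=[N:2][CH3:7]>>C=[C:1]([N:2]=[CH2:7])[CH2:4][OH:6]`. The two molecules are `C=O` and `C=C=NC`. The product is `C=NC(=C)CO`.

Now the bonds, one at a time. C4-C1 forms and joins the two molecules. O6-H7 forms, which gives the hydroxyl group. C7-H7 breaks. That is two bonds made and one bond lost. The others only shift their order. C1-N2 drops to a single bond. C7-N2 rises to a double bond. C4-O6 drops to a single bond. At the saddle point the reacting atoms close a ring of six. I commit to that picture and move on.

What does it cost to reach this saddle point? I need a convention for the energies: the level is B3LYP-D3(BJ)/def2-SVP in the gas phase and the energies are given in electronic energy, unless something else is named; a barrier is counted from the separated molecules. On its own geometries the calculation gives a barrier of 26.5 kcal/mol in electronic energy above the separated molecules at B3LYP-D3(BJ)/def2-SVP in the gas phase.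

That is one number at one level. How much does it move when the level changes? The structures of the saddle point and of the minima stay as they were optimised. Every other level is a single point on them.

I take the next level by name. It returns a barrier of 32.1 kcal/mol in electronic energy above the separated molecules at M06-2X/def2-TZVP//B3LYP-D3(BJ)/def2-SVP in the gas phase. Against the starting value, going from B3LYP-D3(BJ)/def2-SVP to M06-2X/def2-TZVP//B3LYP-D3(BJ)/def2-SVP, in electronic energy in the gas phase, raises the barrier, counted from the separated molecules, by 5.6 kcal/mol.

One level remains. What does it say for the same step? Here I find a barrier of 33.5 kcal/mol in electronic energy above the separated molecules at ωB97M-V/def2-TZVP//B3LYP-D3(BJ)/def2-SVP in the gas phase. As for the shift, going from B3LYP-D3(BJ)/def2-SVP to ωB97M-V/def2-TZVP//B3LYP-D3(BJ)/def2-SVP, in electronic energy in the gas phase, raises the barrier, counted from the separated molecules, by 7.0 kcal/mol.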